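`CC[C:8](C)=[C:2]=O.FC(F)[CH:4]=[O:6]`

Bonds to make and break, all among the labelled atoms C8, C2, C4 and O6, in this step: `CC[C:8](C)=[C:2]=O.FC(F)[CH:4]=[O:6]>>CC[C@@:8]1(C)[C:2](=O)[O:6][C@H:4]1C(F)F`. As drawn, from left to right, this step is a [2+2] cycloaddition of a ketene with a carbonyl compound to a beta-lactone. On the left stand two molecules, the ketene and the carbonyl compound. In the ketene, C8 carries an ethyl group and a methyl group and is double-bonded to C2, and C2 is double-bonded in turn to its own oxygen. The carbonyl compound is an aldehyde: C4 carries one hydrogen and a difluoromethyl group and is double-bonded to O6. On the right stands one molecule, the beta-lactone, with a four-membered ring of three carbons and one oxygen. Two bonds form: C8-C4 joins the ketene's terminal carbon to the aldehyde carbon, and C2-O6 joins the ketene's central carbon to the aldehyde oxygen. C8-C2 drops to a single bond. C4-O6 drops to a single bond. No bond is drawn as breaking outright: each of these two stays in place as a single bond. C8 now has four carbon neighbours, and C8 and C4 are both stereocentres, each drawn with a defined configuration in the product. Throughout this class two molecules become one; everything here is at B3LYP-D3(BJ)/def2-SVP in the gas phase, the geometries and harmonic frequencies too; for both reaction energies the reactant side's energy is taken off the product side's: a difference between the separate, relaxed molecules of the two sides. The electronic reaction energy of this step, -40.2 kcal/mol, becomes -35.4 kcal/mol with zero-point energy: the correction amounts to +4.8 kcal/mol. The correction is a change in zero-point energy, the energy that every vibration keeps even at absolute zero: where two molecules join, part of their translation and rotation turns into new vibrations, which add to the product side's zero-point energy. Leaving the class aside and counting all 22,029 computed steps in which two molecules become one, none larger than 28 non-hydrogen atoms, the middle one of the corrections is +4.5 kcal/mol; four in five stay between +3.4 kcal/mol and +5.6 kcal/mol; for a step whose class is not counted, that gives: electronic reaction energy plus 4.5 kcal/mol, margin 1.1 kcal/mol. That margin comes from the classes counted, most of them cycloadditions, and holds less often outside them. In this class by itself 383 steps are counted: a median correction of +4.8 kcal/mol, with four in five from +4.2 kcal/mol to +5.2 kcal/mol; this step's own correction lies inside that range. The reaction energy with zero-point energy of a further step of this class is estimated by its electronic reaction energy plus 4.8 kcal/mol, the margin being 0.6 kcal/mol, as far as that range reaches from the median; it is the correction's spread that the margin measures: how accurate the reaction energy is at this level is another matter. This step by the coarser rule: -35.7 kcal/mol, against -35.4 kcal/mol from the calculation, a gap of 0.3 kcal/mol, inside that rule's margin of 1.1 kcal/mol. With the class's median, -40.2 kcal/mol plus 4.8 kcal/mol, the estimate for this step, -35.4 kcal/mol, meets the computed value to the tenth; on this step the class's rule is the closer of the two.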